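Look first at what is drawn, before you think about any energy. The azide `N#CC[N:4]=[N+:5]=[N-:2]` carries a cyanomethyl group on N4, joined through its methylene, and N2 at the far end of the chain carries nothing at all. N5 sits between them. The alkyne `CC(=O)OC[C:3]#[C:6]C` has an acetoxymethyl group on C3 and a plain methyl group on C6. Neither alkyne carbon bears a hydrogen, and each is attached to a saturated carbon.

What can these two partners do? The two ends of the azide can join the two ends of the triple bond, and either way a ring of five atoms results. Two bonds form on each path, and the question is only which end meets which. On path 2, N4-C3 and N2-C6 form, as in `N#CC[N:4]=[N+:5]=[N-:2].CC(=O)OC[C:3]#[C:6]C>>CC(=O)OC[c:3]1[n:4](CC#N)[n:5][n:2][c:6]1C`. On path 1, N4-C6 and N2-C3 form, as in `N#CC[N:4]=[N+:5]=[N-:2].CC(=O)OC[C:3]#[C:6]C>>CC(=O)OC[c:3]1[n:2][n:5][n:4](CC#N)[c:6]1C`. So what differs in the products? In `CC(=O)OCc1c(C)nnn1CC#N` the ring nitrogen with the cyanomethyl group stands next to the carbon with the acetoxymethyl group. In `CC(=O)OCc1nnn(CC#N)c1C` that same nitrogen stands next to the carbon with the methyl group.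

Which pairing would you bet on from the drawing alone? The forecaster thought that the acetoxymethyl group would need more room than the methyl group. The forecaster reasoned that N4 should pair with C6 and the bare N2 with C3, because that would avoid the worst contact in the transition state. The forecaster argued that the acetoxymethyl group would weakly deplete C3 and that the methyl group would slightly enrich C6, but this is probably the wrong way round, as these groups should leave C3 the more electron-rich carbon. The forecaster mistook N2 for the nucleophilic end of the azide, which is in fact the substituted N4, and reasoned from these premises that N2 should prefer C3. Both arguments would point to the pairing of path 1. The forecaster expected that path 1 would have the lower barrier. The forecaster judged that neither effect would be strong for two saturated substituents, and it expected that the two barriers would lie close together.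

Before any energy appears, note that the level is ωB97M-V/def2-TZVP//B3LYP-D3(BJ)/def2-SVP in the gas phase, the energies are given in electronic energy and a barrier is counted from the separated molecules, unless something else is named. On the ordering of the two paths, the blind forecast that path 1 would have the lower barrier does not hold: the barrier in electronic energy above the separated molecules at ωB97M-V/def2-TZVP//B3LYP-D3(BJ)/def2-SVP in the gas phase on path 1, 18.1 kcal/mol, is higher than that on path 2, 16.1 kcal/mol. The blind forecast of 1.2 kcal/mol for the gap by which path 1 would lie below the other, both barriers taken in electronic energy above the separated molecules at ωB97M-V/def2-TZVP//B3LYP-D3(BJ)/def2-SVP in the gas phase, came out 3.2 kcal/mol too large.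

Now you can walk each path up to its saddle point. You will want to ask how far each new bond has come, and for that question bond orders are Wiberg bond orders in the IAO basis, at B3LYP-D3(BJ)/def2-SVP. Take path 2 to begin with. N4-C3 at the transition state of path 2, 2.28 Å, is longer than N2-C6, 2.11 Å. How far has each bond come? N2-C6 and N4-C3 are about equally far along at the transition state of path 2. Now do the same for the other pairing. N4-C6 at the transition state of path 1, 2.26 Å, is longer than N2-C3, 2.16 Å. And the progress there? N2-C3 and N4-C6 are about equally far along at the transition state of path 1. Where on the way from reactants to product do these saddle points stand? The transition state is early in both paths. Set the two paths side by side and ask about their progress as a whole: the two paths are about the same in the mean share of their change in bond order that the two forming bonds have made and the synchronicity, all at the transition state.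

What does the comparison of barriers come to? The barrier in electronic energy above the separated molecules at ωB97M-V/def2-TZVP//B3LYP-D3(BJ)/def2-SVP in the gas phase of path 1 lies 2.0 kcal/mol above that of path 2. Of the two routes you drew at the start, path 2 is favoured over path 1, of the paths computed. What about the far end of each path, the two products? The reaction energy in electronic energy between the separate, relaxed molecules of the two sides at ωB97M-V/def2-TZVP//B3LYP-D3(BJ)/def2-SVP in the gas phase on path 2, -77.3 kcal/mol, and that on path 1, -77.2 kcal/mol, are about the same. One comparison remains, taken at the method that supplied the geometries: the barrier in electronic energy above the separated molecules at B3LYP-D3(BJ)/def2-SVP in the gas phase on path 1, 12.4 kcal/mol, is higher than that on path 2, 8.4 kcal/mol.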